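The question is this: for the step `[CH2:1]=[CH2:7].C=[C:4]=[N:3][CH2:6]N>>C=[C:4](/[N:3]=[CH:6]\N)[CH2:7][CH3:1]`, how high is the barrier, how long are the two new bonds at the transition state, and how far along the path does that transition state stand?

The forecaster reasoned that this step would be an ene-type transfer. Partner A is `C=[C:4]=[N:3][CH2:6]N`, which bears H6, N3, C4 and C6, and partner B is `[CH2:1]=[CH2:7]`, which bears C1 and C7. The forecaster expected partner A to act as the ene component and partner B as the enophile.

The drawing settles which bonds change. C7-C4 and C1-H6 are new bonds and C6-H6 breaks. C4-N3 drops to a single bond, C6-N3 rises to a double bond, and C7-C1 drops to a single bond. The reacting atoms C1, H6, C6, N3, C4 and C7 form a ring of six atoms at the transition state.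

The forecaster reasoned that the strong donor amino group on C6 would weaken C6-H6 and ease the transfer of H6. It reasoned that the cumulated carbon C4 would be the natural site of attack. Bonding there should turn the cumulated system into a normal alkene and imine. The forecaster judged that partner B would be a poor enophile with no polarizing substituent, so that carbon-carbon bond formation would be the hard part. The forecaster inferred a value for the barrier from this balance of help and hindrance.

For the geometry, the forecaster assumed that a weakened C6-H6 bond and an electrophilic C4 would draw the C7-C4 contact in. The forecaster pictured H6 in flight between C6 and C1 and guessed a definite C1-H6 length. The forecaster concluded that a strongly exothermic step with an easily released hydrogen should have a central transition state.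

The height of the climb comes first. Barriers are counted from the complex of the two partners; unless something else is named they are given in electronic energy, in the gas phase, at ωB97M-V/def2-TZVP//B3LYP-D3(BJ)/def2-SVP. The calculation gives a barrier in electronic energy above the complex of the two partners at ωB97M-V/def2-TZVP//B3LYP-D3(BJ)/def2-SVP in the gas phase that comes to 30.9 kcal/mol; the blind forecast of 27.0 kcal/mol for the barrier in electronic energy above the complex of the two partners at ωB97M-V/def2-TZVP//B3LYP-D3(BJ)/def2-SVP in the gas phase was 3.9 kcal/mol too low. The step as a whole carries a -44.7 kcal/mol reaction energy in electronic energy between the minima at the two ends of the path at ωB97M-V/def2-TZVP//B3LYP-D3(BJ)/def2-SVP in the gas phase.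

Next comes the character of the path. The path runs in one stage, through a saddle point with a single imaginary frequency of 898i cm-1. Within that motion, C1-H6 makes up 57% of the stretching of the three forming and breaking bonds in the imaginary mode, C6-H6 makes up 36% of the stretching of the three forming and breaking bonds in the imaginary mode and C7-C4 makes up 7% of the stretching of the three forming and breaking bonds in the imaginary mode.

The frontier orbitals describe the two partners. Partner A has the HOMO of partner A at -6.0 eV at B3LYP-D3(BJ)/def2-SVP and the LUMO of partner A at 0.2 eV at B3LYP-D3(BJ)/def2-SVP. Partner B has the HOMO of partner B at -7.5 eV at B3LYP-D3(BJ)/def2-SVP and the LUMO of partner B at 0.1 eV at B3LYP-D3(BJ)/def2-SVP. The gap from the HOMO of partner B to the LUMO of partner A at B3LYP-D3(BJ)/def2-SVP, 7.7 eV, is larger than the gap from the HOMO of partner A to the LUMO of partner B at B3LYP-D3(BJ)/def2-SVP, 6.2 eV.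

Now the geometry of the saddle point. The optimised structure has C7-C4 measuring 2.18 Å at the transition state; the forecast of 2.15 Å for C7-C4 was 0.03 Å too short, which counts as a hit. The finished bond has C7-C4 measuring 1.51 Å at the product end of the path. For the hydrogen on its way to C1, the structure has C1-H6 measuring 1.51 Å at the transition state. The forecast of 1.45 Å for C1-H6 was 0.06 Å too short, which counts as a hit. The bond that H6 leaves has C6-H6 measuring 1.11 Å at the reactant end of the path and C6-H6 measuring 1.26 Å at the transition state.

What remains is the position of the saddle point along the path. Here the charges are IAO charges and the bond orders are of Wiberg's kind, in the IAO basis, at B3LYP-D3(BJ)/def2-SVP. C1-H6 has made 34% of its change in bond order at the transition state, C7-C4 has made 36% of its change in bond order and C6-H6 has made 37% of its change in bond order. The three bonds of the framework carry C6-N3 with a bond order of 1.19, C4-N3 with a bond order of 1.69 and C7-C1 with a bond order of 1.54. At the transition state, C1-H6, C7-C4 and C6-H6 are about equally far along, with a synchronicity of 0.98 at the transition state. The three forming and breaking bonds have made 36% of their change in bond order on average at the transition state. The blind forecast that the transition state would be central does not hold: the saddle point is early.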